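Each labelled carbon in the drawing bears one hydrogen, and a ring oxygen and a ring carbonyl group stand next to the two ends of the labelled chain of the ring: `O=c1o[cH:7][cH:4][cH:9][cH:5]1.C/[CH:8]=[CH:1]/C>>C[C@@H:8]1[C@H:5]2C(=O)O[C@H:7]([CH:4]=[CH:9]2)[C@H:1]1C`. As drawn, from left to right, this step is a Diels-Alder reaction of a 2-pyrone with an alkene. The pyrone is a six-membered ring in which the ring oxygen links the carbonyl carbon to C7, and the chain C7, C4, C9, C5 leads back to the carbonyl carbon. C7 bears the ring oxygen, and C5 bears the carbonyl carbon of the ester group. The alkene is a four-carbon chain: C8 and C1 are its double-bonded carbons, each with one methyl group, and the two methyl groups stand trans across that bond. The product is a single bicyclic lactone. Two bonds form, C5-C8 and C7-C1. No bond breaks outright. C8-C1 drops to a single bond, C5-C9 and C4-C7 drop to single bonds, and C9-C4 rises to a double bond, the one carbon-carbon double bond of the product. C5 and C7 are bridgeheads, joined by three two-atom bridges: the ester link, the pair C4 and C9, and the pair C1 and C8. The drawing gives a defined configuration at C5, C7, C8 and C1, each a stereocentre with one hydrogen. Each reaction energy is taken between the separate, relaxed molecules of the two sides; both levels are run on one set of geometries, from B3LYP-D3(BJ)/def2-SVP; all energies are electronic energies in the gas phase. This step's reaction energy reads -26.7 kcal/mol at M06-2X/def2-TZVP and -30.3 kcal/mol at ωB97M-V/def2-TZVP; that is a shift of -3.6 kcal/mol. Over 317 counted steps of this class, the median shift is -4.1 kcal/mol, with eight of ten between -4.7 kcal/mol and -3.5 kcal/mol; this step is among those counted and lies inside that span. As to a further step of the class, the estimate of the reaction energy at ωB97M-V/def2-TZVP is the value at M06-2X/def2-TZVP less 4.1 kcal/mol, with a margin of 0.6 kcal/mol (how far that span reaches from its median); what the margin covers is the shift's spread among the counted steps, not the error of either level. Applied to this step, the rule turns -26.7 kcal/mol into -30.8 kcal/mol (less 4.1 kcal/mol); the value computed at ωB97M-V/def2-TZVP is -30.3 kcal/mol, 0.5 kcal/mol away, inside the margin.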